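Which bonds have to be made and broken in `O=[C:4]=[CH:9]F.C1C[CH:8]=[CH:2]O1>>O=[C:4]1[C@H:9](F)[C@H:8]2CCO[C@@H:2]12`, and what does each reacting atom carry? The step drawn here, read from left to right, is a [2+2] cycloaddition of a ketene with an alkene to a cyclobutanone.

The bonds C9-C8 and C4-C2 have to be made. Two bonds form and none breaks. C9-C4 drops to a single bond, and C2-C8 drops to a single bond. The four reacting atoms are C4 and C9 of one molecule, and C2 and C8 of the other.

The ketene `O=[C:4]=[CH:9]F` is a fluoroketene, a chain of three heavy atoms with a fluorine at its end. C4 carries the oxygen by a double bond and bears no hydrogen. C9 carries one fluorine and one hydrogen. The alkene `[CH:8]1=[CH:2]OCC1` is a five-membered ring of four carbons and one oxygen, with one double bond in it, C2-C8. C2 carries one hydrogen and is bonded to the ring oxygen. C8 carries one hydrogen and is bonded to a ring methylene group, and another methylene group links that one to the ring oxygen.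

Each partner therefore has two different reacting ends, and two ways of joining them exist. The one drawn here pairs the carbonyl carbon C4 with C2, the carbon on the ring oxygen, and the fluorine-bearing C9 with C8.

The product `O=[C:4]1[C@H:9](F)[C@H:8]2CCO[C@@H:2]12` has a new four-membered ring of C4, C9, C8 and C2, fused to the five-membered ring along C2-C8. In it, C4 is a ketone carbon, C9 bears its fluorine and hydrogen, C8 bears its hydrogen and the methylene group, and C2 bears its hydrogen and the ring oxygen. C9, C8 and C2 are drawn as stereocentres, each with a defined configuration.

In this class two molecules meet at the saddle point; level, geometries and harmonic frequencies: B3LYP-D3(BJ)/def2-SVP; ideal gases, 298.15 K, 1 atm each; barriers count from the separated molecules. A Gibbs free energy of activation adds to the electronic barrier the changes in zero-point energy, thermal enthalpy and, times minus the temperature, entropy. This reaction's barrier: 10.8 kcal/mol in electronic energy, 25.2 kcal/mol in free energy; the correction is +14.4 kcal/mol. By itself the entropy term is +13.8 kcal/mol: two molecules that moved freely are one unit at the saddle point, and that motion is now vibration. 86 reactions of the class are counted: their median correction is +14.1 kcal/mol, and four of five run from +12.9 kcal/mol to +14.9 kcal/mol; here it lies inside that range. Among these reactions a correction of +14.1 kcal/mol brought the electronic barrier to the one in free energy, within a margin of 1.2 kcal/mol, in at least four cases in five. 10.8 kcal/mol plus 14.1 kcal/mol makes 24.9 kcal/mol; computed: 25.2 kcal/mol; the gap, 0.3 kcal/mol, lies inside the margin.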